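`C[S@@:2]([S:6][CH3:5])=[O:1]>>[CH2:5]=[S:6].C[S:2][OH:1]`

`N#C[S@:2]([S:6][CH3:5])=[O:1]>>[CH2:5]=[S:6].N#C[S:2][OH:1]`

Each of the two reactions drawn here, read from left to right, is a syn elimination of a thiosulfinate over five centres, giving a thiocarbonyl compound and a sulfenic acid.

The methyl member and the cyano member have the same reacting core. In each molecule, S2 carries a doubly bonded oxygen, O1, and a single bond to S6, and S6 carries the methyl carbon C5, one of whose hydrogens is named H5. H5-O1 forms, H5-C5 breaks, and S6-S2 breaks in the same step. C5-S6 rises to a double bond, and S2-O1 drops to a single bond. At the transition state the reacting atoms O1, S2, S6, C5 and H5 form a ring of five atoms. The one group that is changed is the third substituent on S2: a methyl group in the methyl member, a cyano group in the cyano member. It stands directly on S2, an atom that loses a bond, and outside the ring. Each member gives the thiocarbonyl compound with C5 doubly bonded to S6. Each also gives a sulfenic acid that carries its group on S2, with S2 bonded to O1 and O1 to the former H5.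

The energies in both media rest on the geometries optimised in the gas phase; two barriers that lie 1.0 kcal/mol or less apart count as too close to call; the barriers are given in electronic energy, all of them at B3LYP-D3(BJ)/def2-SVP; the two barriers have the same kind of zero: the reactant at its lowest located minimum. In the gas phase one finds a barrier of 17.1 kcal/mol for the methyl member and of 15.8 kcal/mol for the cyano member; the gap is 1.3 kcal/mol, and the lower barrier is the cyano member's. In a conductor-like polarizable continuum model of toluene the calculation gives 17.9 kcal/mol for the methyl member and 16.3 kcal/mol for the cyano member, a gap of 1.6 kcal/mol with the cyano member as the lower. Set against the gas phase, the conductor-like model of toluene moves the methyl member's barrier by +0.8 kcal/mol and the cyano member's by +0.5 kcal/mol; the cyano member's barrier less the methyl member's makes a gap of -1.3 kcal/mol before the change and of -1.6 kcal/mol after, a move of 0.3 kcal/mol. Over 79 counted pairs, made of 61 reactions of this class, barriers move by 0.5 kcal/mol in the median, gaps by 0.2 kcal/mol, each taken without its sign; in eight of ten pairs the gap moves by 0.4 kcal/mol at most; 40 of the pairs have a gap that is called in the gas phase: in the conductor-like model of toluene the order is kept in 36 of these, turned round in none and too close to call in 4; the count takes in this pair too. For a further pair of this class, take the gap in the gas phase as the estimate of the gap in the conductor-like model of toluene, usually to within 0.4 kcal/mol; a barrier by itself moves by 0.5 kcal/mol in the median, at least twice as far as a gap (0.2 kcal/mol); these numbers are on the change of medium alone, not on how true the continuum model is. This pair's gap moves by 0.3 kcal/mol, within the allowance of 0.4 kcal/mol; the cyano member has the lower barrier in the gas phase and in the conductor-like model of toluene alike: the order holds.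

How often such an estimate holds was counted on some computed cases of the class; for further cases it may hold less often.

The def2-SVP basis is too small for the bonds of oxidised sulfur. B3LYP-D3(BJ)/def2-SVP puts the gas-phase barriers too low: on the same geometries ωB97M-V/def2-TZVP gives 28.3 kcal/mol for the methyl member and 28.7 kcal/mol for the cyano member. By those values the two barriers are too close to rank. In toluene, by the same solvent shifts as above, they become 29.1 kcal/mol for the methyl member and 29.2 kcal/mol for the cyano member, so there the two barriers are too close to rank.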